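Notes on the ketene with propyne, two ways round. Start from the drawing. `C1CC([C:1]([CH:5]=[C:6]=[O:4])=[O:3])C1` carries the cyclobutyl group on C1. C1 also holds the acyl oxygen O3 as a carbonyl, and its third neighbour is C5, a carbon with one hydrogen that leads on to the ketene carbon C6, which in turn holds O4. The chain O3, C1, C5, C6 is a row of four atoms, with O3 and C6 at its two ends. The partner `C[C:8]#[CH:9]` is propyne: a methyl group on C8, one hydrogen on C9, and a triple bond between them.

Each end of the row has to pick up one alkyne carbon, and there are two ways to pair them. Written out, one way is `C1CC([C:1]([CH:5]=[C:6]=[O:4])=[O:3])C1.C[C:8]#[CH:9]>>C[c:8]1[o:3][c:1](C2CCC2)[cH:5][c:6](=[O:4])[cH:9]1`. Here O3-C8 forms and C6-C9 forms, and the methyl-bearing carbon ends up on the acyl oxygen: this is the path called substituted carbon at acyl oxygen, with product `Cc1cc(=O)cc(C2CCC2)o1`. The other way is `C1CC([C:1]([CH:5]=[C:6]=[O:4])=[O:3])C1.C[C:8]#[CH:9]>>C[c:8]1[c:6](=[O:4])[cH:5][c:1](C2CCC2)[o:3][cH:9]1`. There O3-C9 forms and C6-C8 forms, and the methyl-bearing carbon ends up on the ketene carbon: this is the path called substituted carbon at ketene carbon, with product `Cc1coc(C2CCC2)cc1=O`. Both products are six-membered rings with one ring oxygen, and they differ in where the methyl group stands.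

What should the structures alone say about the pairing? The forecaster reasoned that C6 would be the most electrophilic site in the ketene. It expected that the carbon-carbon bond to C6 would run well ahead of the bond to O3. Positive charge would then build on the alkyne carbon still waiting for O3. The forecaster argued that C9 would be the nucleophilic end of propyne, since the methyl group on C8 would push electron density toward it. With C9 on C6, the methyl group should stabilise the positive charge at C8 until O3 closes on it. The reverse pairing would leave that charge on an unsubstituted carbon. The forecaster judged that the methyl group would also sit more easily at the oxygen end than near the ketene carbon. The forecaster expected that the substituted carbon at acyl oxygen path would have the lower barrier, and it guessed a clear gap between the two.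

The level is ωB97M-V/def2-TZVP//B3LYP-D3(BJ)/def2-SVP in the gas phase and the energies are given in electronic energy, unless something else is named; a barrier is counted from the separated molecules. The blind forecast that the substituted carbon at acyl oxygen path would have the lower barrier holds: the barrier in electronic energy above the separated molecules at ωB97M-V/def2-TZVP//B3LYP-D3(BJ)/def2-SVP in the gas phase on the substituted carbon at acyl oxygen path, 19.8 kcal/mol, is lower than that on the substituted carbon at ketene carbon path, 24.4 kcal/mol. As for the size of the gap, the blind forecast of 3.5 kcal/mol for the gap by which the substituted carbon at acyl oxygen path would lie below the other, both barriers taken in electronic energy above the separated molecules at ωB97M-V/def2-TZVP//B3LYP-D3(BJ)/def2-SVP in the gas phase, came out 1.1 kcal/mol too small, which counts as a hit.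

What do the two transition states look like? The new bonds are the place to look. To follow how far each has come, note that bond orders are Wiberg bond orders in the IAO basis, at B3LYP-D3(BJ)/def2-SVP. One transition state has O3-C8 at 2.32 Å and C6-C9 at 2.01 Å at the transition state of the substituted carbon at acyl oxygen path. In bond order, O3-C8 has covered 12% of the way to its product bond order, and C6-C9 has covered 35% of the way to its product bond order. C6-C9 is further along than O3-C8 at the transition state of the substituted carbon at acyl oxygen path. The rival transition state has O3-C9 at 2.18 Å and C6-C8 at 2.13 Å at the transition state of the substituted carbon at ketene carbon path. In bond order again, O3-C9 has covered 18% of the way to its product bond order, and C6-C8 has covered 30% of the way to its product bond order. The transition state is early in both paths.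

Side by side in energy, the barrier in electronic energy above the separated molecules at ωB97M-V/def2-TZVP//B3LYP-D3(BJ)/def2-SVP in the gas phase of the substituted carbon at ketene carbon path lies 4.6 kcal/mol above that of the substituted carbon at acyl oxygen path. The substituted carbon at acyl oxygen path is favoured over the substituted carbon at ketene carbon path, of the paths computed. On the product side, the reaction energy in electronic energy between the separate, relaxed molecules of the two sides at ωB97M-V/def2-TZVP//B3LYP-D3(BJ)/def2-SVP in the gas phase on the substituted carbon at acyl oxygen path, -58.7 kcal/mol, is lower than that on the substituted carbon at ketene carbon path, -56.7 kcal/mol. Last, a second look at the two barriers: the barrier in electronic energy above the separated molecules at B3LYP-D3(BJ)/def2-SVP in the gas phase on the substituted carbon at ketene carbon path, 16.2 kcal/mol, is higher than that on the substituted carbon at acyl oxygen path, 12.1 kcal/mol.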